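`CCO[CH2:5][CH2:4]O`

What has to happen to H5-H4, C5-H5 and C4-H4 in this reaction? Read it off the drawing: `CCO[CH2:5][CH2:4]O>>CCO/[CH:5]=[CH:4]\O.[H][H]`. A hydrogen-hydrogen bond forms, two carbon-hydrogen bonds break and a carbon-carbon single bond becomes a double bond: this pattern the step shares with the other members of its class, steps that start from one molecule, all from two public data sets, all recomputed at one level. The sorting looks at the changing bonds and at which of them share an atom, at nothing beyond in the molecule; the members hold up to 9 non-hydrogen atoms.

Which molecule do you start from? It is an open chain: an ethyl group on an ether oxygen, that oxygen on C5, C5 joined to C4, and a hydroxyl group on C4. What sits at the reacting atoms? C5 is a methylene carbon, and it bears the ether oxygen, C4 and two hydrogens, one of them H5. C4 is a methylene carbon as well, and it bears the hydroxyl oxygen, C5 and two hydrogens, one of them H4. You are looking, then, at one hydrogen from each of two neighbouring carbons. What becomes of those two atoms? C5-H5 breaks, C4-H4 breaks, and H5-H4 forms, which gives the second product, a hydrogen molecule. At the saddle point, C5, C4, H4 and H5 make up a ring of four atoms. And what is new in the organic product? C5-C4 rises to a double bond. C5 now bears one hydrogen and the ether oxygen, C4 bears one hydrogen and the hydroxyl oxygen, and the two oxygens are drawn on the same side of the double bond.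

In this class one molecule passes through the saddle point; level, geometries and harmonic frequencies: B3LYP-D3(BJ)/def2-SVP; an ideal gas, 298.15 K, 1 atm; barriers count from the minimum at the reactant end of the path. The Gibbs free energy of activation is the electronic barrier plus the changes in zero-point energy and thermal enthalpy, plus the entropy term, which is minus the temperature times the change in entropy. -5.5 kcal/mol: that is the correction of this step, whose barrier is 94.1 kcal/mol in electronic energy and 88.6 kcal/mol in free energy. -6.6 kcal/mol is the median correction over 87 of the class's steps, and -7.8 kcal/mol to -5.6 kcal/mol holds four in five of them; the step told here lies over that range. For a further step of the class: its electronic barrier less 6.6 kcal/mol, margin 1.2 kcal/mol: enough in at least four of five counted steps. What the median correction gives here, 87.5 kcal/mol, misses the computed 88.6 kcal/mol by 1.1 kcal/mol: inside the margin; the margin is the longer of that range's two sides from the median, so a step beyond the end nearer the median can still lie inside it.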